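`[CH2:7]=[N+:8]=[N-:4].Fc1c(F)c(F)c([C:5]#[CH:6])c(F)c1F>>Fc1c(F)c(F)c([C:5]2=[CH:6][CH2:7][N:8]=[N:4]2)c(F)c1F`

`[CH2:7]=[N+:8]=[N-:4].N#Cc1cccc([C:5]#[CH:6])c1>>N#Cc1cccc([C:5]2=[CH:6][CH2:7][N:8]=[N:4]2)c1`

Each of the two reactions drawn here, read from left to right, is a 1,3-dipolar cycloaddition of a diazo compound to an alkyne.

The single change between the two structures is the aryl group on C5: the pentafluorophenyl member carries a benzene ring with fluorine on all five free ring positions, and the 3-cyanophenyl member carries a benzene ring with one cyano group meta to the ring carbon bonded to C5. The diazo compound in both reactions is diazomethane, a chain of three atoms: the methylene carbon C7 is doubly bonded to N8, which bears the formal positive charge, and the terminal N4 bears the formal negative charge. The other molecule in each reaction is a terminal alkyne, with C5 and C6 triply bonded, hydrogen on C6 and the aryl group on C5. Two bonds form: C7-C6 joins the methylene carbon to the hydrogen-bearing alkyne carbon, and N4-C5 joins the terminal nitrogen to the aryl-bearing alkyne carbon. C7-N8 drops to a single bond, and C6-C5 drops to a double bond. The changed group is attached directly to C5, an atom on which a new bond forms. Each product is a neutral five-membered ring of C5, C6, C7, N8 and N4, with double bonds between C5 and C6 and between N8 and N4, and with C7 as its methylene group.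

Two barriers that lie 1.0 kcal/mol or less apart count as too close to call; one set of geometries, from B3LYP-D3(BJ)/def2-SVP, serves both kinds of energy, and the harmonic frequencies come from there too; all barriers here come from one level, B3LYP-D3(BJ)/def2-SVP, in the gas phase; both members' barriers are counted from the separated molecules; the zero-point-corrected energy is the electronic energy plus the zero-point energy of the harmonic vibrations.

In electronic energy the barrier is 10.2 kcal/mol for the pentafluorophenyl member and 11.5 kcal/mol for the 3-cyanophenyl member; the gap is 1.3 kcal/mol, and the lower barrier is the pentafluorophenyl member's.

In the zero-point-corrected energy, the pentafluorophenyl member has a barrier of 11.6 kcal/mol and the 3-cyanophenyl member one of 12.8 kcal/mol: the two lie 1.2 kcal/mol apart, and the pentafluorophenyl member has the lower barrier.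

The change from electronic energy to the zero-point-corrected energy moves the pentafluorophenyl member's barrier by +1.4 kcal/mol and the 3-cyanophenyl member's by +1.3 kcal/mol: the gap (the 3-cyanophenyl member's barrier less the pentafluorophenyl member's) goes from +1.3 kcal/mol to +1.2 kcal/mol and so moves by 0.1 kcal/mol.

Over 327 counted pairs, made of 313 reactions of this class, the median size of a barrier's move is 1.1 kcal/mol, that of a gap's move 0.2 kcal/mol; 0.3 kcal/mol or less is the move of eight gaps in ten; of the 226 pairs whose gap is called in electronic energy, the order in the zero-point-corrected energy is the same in 219, the reverse in none and too close to call in 7; the count takes in this pair too.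

Should a further pair of this class come up, take the gap in electronic energy as the estimate of the gap in the zero-point-corrected energy, usually to within 0.3 kcal/mol; a barrier by itself moves by 1.1 kcal/mol in the median, at least twice as far as a gap (0.2 kcal/mol); what is counted is what the change of the kind of energy does to a pair's gap, not the error of the harmonic treatment.

This pair's gap moves by 0.1 kcal/mol, within the allowance of 0.3 kcal/mol; the order of the two holds, with the pentafluorophenyl member the lower in electronic energy as in the zero-point-corrected energy.

How often such an estimate holds was counted on some computed cases of the class; for further cases it may hold less often.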